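`Br[C:8]([CH:4]=[CH2:3])=[CH2:6].C[CH:1]=[O:7]>>C[C@H:1]1[CH2:6][C:8](Br)=[CH:4][CH2:3][O:7]1`

`Br[C:8]([CH:4]=[CH2:3])=[CH2:6].C1CC1[CH:1]=[O:7]>>Br[C:8]1=[CH:4][CH2:3][O:7][C@@H:1](C2CC2)[CH2:6]1`

Read from left to right, both reactions drawn here are of one class: each is a hetero-Diels-Alder reaction of a diene with a heterodienophile.

The single change between the two structures is the group on C1: a methyl group in the methyl member, a cyclopropyl group in the cyclopropyl member. C1 is the carbonyl carbon of the aldehyde, acetaldehyde in the methyl member and cyclopropanecarbaldehyde in the cyclopropyl member, and O7 is its oxygen. The diene is the same in both: a butadiene, its four carbons running C6, C8, C4, C3, with a bromine on C8. In each reaction two bonds form: C6-C1 joins one terminal carbon of the diene to the carbonyl carbon, and C3-O7 joins the other terminal carbon to the carbonyl oxygen. C1-O7 drops to a single bond, as do C6-C8 and C4-C3, and C8-C4 rises to a double bond. The changed group is attached directly to C1, an atom that gains a bond, and none of its own bonds changes. Each product is a six-membered ring made up of C1, C6, C8, C4, C3 and O7, with its double bond between C8 and C4, the bromine on C8, and the methyl or cyclopropyl group on C1, next to the ring oxygen.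

The two barriers have one kind of zero: the separated molecules; the level B3LYP-D3(BJ)/def2-SVP and the gas phase hold for every barrier here; at 1.0 kcal/mol or less a gap counts as too close to call; no structure is optimised anew for the other kind of energy: geometries and harmonic frequencies are those of B3LYP-D3(BJ)/def2-SVP; 298.15 K and 1 atm, ideal gas, are the conditions of the free energies; the free energy, unlike the electronic energy, counts that two separate molecules give up free motion to reach one saddle point. The methyl member's barrier stands at 20.0 kcal/mol and the cyclopropyl member's at 22.3 kcal/mol in electronic energy; the methyl member's is the lower by 2.3 kcal/mol. The methyl member comes to a barrier of 35.4 kcal/mol in free energy, the cyclopropyl member to one of 37.3 kcal/mol; the methyl member's is the lower by 1.9 kcal/mol. Going from electronic energy to free energy, the barrier of the methyl member moves by +15.4 kcal/mol, that of the cyclopropyl member by +15.0 kcal/mol; taken as the cyclopropyl member's barrier less the methyl member's, the gap is +2.3 kcal/mol in electronic energy and +1.9 kcal/mol in free energy, a move of 0.4 kcal/mol. Across 509 counted pairs of 516 reactions in this class, the median size of a barrier's move is 15.2 kcal/mol, that of a gap's move 0.4 kcal/mol; 0.7 kcal/mol or less holds for eight of ten gaps; counted over the 357 pairs whose gap is called in electronic energy: the same order in free energy in 325, the other order in none, too close to call in 32; this pair is one of those counted. For a further pair of this class, the estimate of the gap in free energy is the gap in electronic energy, to within 0.7 kcal/mol in eight cases of ten; a barrier by itself moves by 15.2 kcal/mol in the median, at least twice as far as a gap (0.4 kcal/mol); the 0.7 kcal/mol comes from the spread of the gaps' moves and holds nothing of the error of the harmonic treatment. Here the gap moves by 0.4 kcal/mol and so lies within the 0.7 kcal/mol that eight of ten keep; the methyl member has the lower barrier in electronic energy and in free energy alike: the order holds.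

How often such an estimate holds was counted on some computed cases of the class; for further cases it may hold less often.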